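I start with what is drawn. The reactant is `N#[C:6]/[C:4](O)=[CH:8]\[OH:1]`. C4 carries a cyano group through C6, and it carries a hydroxyl group of its own. C4 is double-bonded to C8. C8 carries one hydrogen and the hydroxyl oxygen O1. The products are `O[C:4]#[CH:8]` and `N#[C:6][OH:1]`.

Now I list the bonds. O1-C6 forms. C4-C6 breaks. C8-O1 breaks. The hydroxyl group leaves C8 and ends up on the cyano carbon. The cyano carbon leaves C4. What remains of C4 and C8 is drawn with a triple bond, and the second hydroxyl group stays on C4. The reacting atoms O1, C8, C4 and C6 make a ring of four atoms at the transition state.

What would one expect from the drawing alone? The forecaster reasoned that a four-centred rearrangement should have poor orbital overlap. It reasoned that the products could not repay the loss of the conjugated reactant, so the barrier should be very high. The forecaster thought the lone pair on O1 to be the best donor and C6 to be the best acceptor, so O1-C6 should start to form ahead of the rest. It expected C4-C6 and then C8-O1 to respond only once that contact was made. The forecaster judged the product side to lie high in energy, so the transition state should be late. It pictured an addition-like phase and then a fragmentation phase, a path that would run in two stages.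

I fix my conventions and move on. For the energies, barriers are counted from the minimum at the reactant end of the path; unless something else is named they are given in electronic energy, in the gas phase, at B3LYP-D3(BJ)/def2-SVP. For the bonds, bond orders are Wiberg bond orders in the IAO basis.

I walk to the top of the path and look at all three forming or breaking bonds of the ring there. In the calculation, at 49% of the stretch of the path in which the bonds change the electronic energy at B3LYP-D3(BJ)/def2-SVP in the gas phase is 87.9 kcal/mol above the minimum at the reactant end of the path, with O1-C6 at 1.47 Å (bond order 0.77), C4-C6 at 1.54 Å (0.82), C8-O1 at 1.98 Å (0.42). Where does the saddle point stand? On its position, the blind forecast that the transition state would be late does not hold: judged by how far the bond changes have come, the transition state is central.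

How high is it? The path's own level yields a barrier of 87.9 kcal/mol in electronic energy above the minimum at the reactant end of the path at B3LYP-D3(BJ)/def2-SVP in the gas phase. A single-point energy on the same geometry puts beside it a barrier of 92.0 kcal/mol in electronic energy above the minimum at the reactant end of the path at ωB97M-V/def2-TZVP//B3LYP-D3(BJ)/def2-SVP in the gas phase. Regarding the height, the blind forecast of 65.0 kcal/mol for the barrier in electronic energy above the minimum at the reactant end of the path at B3LYP-D3(BJ)/def2-SVP in the gas phase came out 22.9 kcal/mol too low.

I go on past the top. The bond I want to watch now is the one between C4 and the cyano carbon. Beyond the summit, at 75% of the stretch of the path in which the bonds change the electronic energy at B3LYP-D3(BJ)/def2-SVP in the gas phase is 75.3 kcal/mol above the minimum at the reactant end of the path, with O1-C6 at 1.35 Å (bond order 1.03), C4-C6 at 1.75 Å (0.52), C8-O1 at 2.37 Å (0.08).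

Now the sequence. I take the two bonds at oxygen as a pair. The blind forecast that O1-C6 would change before C8-O1 along the path does not hold: along the path O1-C6 and C8-O1 change together. The carbon-carbon bond is the remaining one to place. The computed bond orders say that along the path C4-C6 lags behind O1-C6. It also lags behind C8-O1, so the guess that C4-C6 would respond before C8-O1 does not hold.

One question is left, the number of stages. The blind forecast that the path would run in two stages does not hold: along the path the bonds change in one stage.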